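Start with the groups on the reacting atoms; you have them all in the drawing: `[CH2:5]=[O+:4][O-:6].CN(C)C(=O)[C:1](C)=[CH2:8]>>CN(C)C(=O)[C@@:1]1(C)[CH2:5][O:4][O:6][CH2:8]1`. As drawn, from left to right, this step is a 1,3-dipolar cycloaddition of a carbonyl oxide to an alkene. What is the carbonyl oxide here? It is `[CH2:5]=[O+:4][O-:6]`: C5 is a methylene end, double-bonded to O4, and O4 carries the positive formal charge, while the terminal O6 carries the negative one. And the alkene? It is `CN(C)C(=O)[C:1](C)=[CH2:8]`: C8 carries two hydrogens, and C1 bears a methyl group and the dimethylcarbamoyl group, whose carbonyl carbon is bonded directly to C1. That group has two methyl groups on its nitrogen. Which bonds are new on the product side? You find two: C5-C1 and O6-C8. Which are gone? You can look for a bond lost outright and find none, but C5-O4 drops to a single bond and C1-C8 drops to a single bond. What do you get? The product is `CN(C)C(=O)[C:1]1(C)[CH2:5][O:4][O:6][CH2:8]1`, a five-membered ring of three carbons and two oxygens. In that ring, C5 stands between C1 and O4, C8 stands between C1 and O6, and O4 and O6 are bonded to each other. C1 now has four carbon neighbours: its methyl carbon, the carbonyl carbon, C5 and C8. O4 and O6 carry no formal charge on the product side. The geometries come from B3LYP-D3(BJ)/def2-SVP and stay the same at both levels; the comparison is of electronic energies in the gas phase; reaction energies are differences between the separate, relaxed molecules of the two sides. This step's reaction energy is -64.1 kcal/mol at B3LYP-D3(BJ)/def2-SVP and -67.8 kcal/mol at ωB97M-V/def2-TZVP: a shift of -3.7 kcal/mol. For this class (241 counted steps), the median shift is -4.2 kcal/mol, with eight of ten between -5.1 kcal/mol and -3.0 kcal/mol; this step, one of those counted, lies inside that span. With a further step of this class in hand, the reaction energy at ωB97M-V/def2-TZVP is estimated as the one at B3LYP-D3(BJ)/def2-SVP less 4.2 kcal/mol, usually to within 1.2 kcal/mol (how far the span above reaches from its median); such a margin covers the move from one level to the other and says nothing of the error left at the second. This step by the rule: -64.1 kcal/mol less 4.2 kcal/mol comes to -68.3 kcal/mol; the value computed at ωB97M-V/def2-TZVP is -67.8 kcal/mol; 0.5 kcal/mol apart, inside the margin.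

How often such an estimate holds was counted on some computed cases of the class; for further cases it may hold less often.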